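In `C[C@@H:4]1[C@H](C#N)[NH:8]1>>C[C-:4]1[C@H](C#N)[NH2+:8]1`, a methyl group and the hydrogen H4 sit on the ring carbon C4, one further hydrogen sits on the ring nitrogen N8, and a cyano group sits on the third ring atom, a carbon that also carries one hydrogen. In this step, as in every member of its class, a hydrogen-nitrogen bond forms and a carbon-hydrogen bond breaks; the members are steps that start from one molecule, all from two public data sets and recomputed here. In the steps of one class the same bonds change and the same ones share an atom; the members have at most 9 non-hydrogen atoms. The reactant `C[C@H:4]1[NH:8][C@H]1C#N` is a neutral aziridine, a three-membered ring of two carbons and one nitrogen, and both of its ring carbons are drawn as stereocentres. C4 and N8 are directly bonded in that ring, so H4 passes between two neighbouring atoms: the C4-H4 bond breaks and the N8-H4 bond forms. The two changing bonds have H4 as their shared atom. The product `C[C-:4]1[NH2+:8][C@H]1C#N` carries opposite formal charges on these neighbours. C4 has lost its hydrogen, keeps the methyl group and bears a formal negative charge with no stereo mark, whereas N8 bears two hydrogens and a formal positive charge. Counted from the minimum at the reactant end of the path: electronic energies, gas phase, geometries from B3LYP-D3(BJ)/def2-SVP throughout. This step's barrier reads 70.1 kcal/mol at B3LYP/def2-SVP and 69.7 kcal/mol at B3LYP-D3(BJ)/def2-SVP, a move by -0.4 kcal/mol. Eight of ten of the 223 steps of its class computed alike show a move between -0.6 kcal/mol and +0.2 kcal/mol, with a median of -0.2 kcal/mol: this step lies inside that span. The class's median move is small, -0.2 kcal/mol, so it is the allowance that counts; for a next step computed alike expect the barrier at B3LYP-D3(BJ)/def2-SVP within 0.4 kcal/mol of its barrier at B3LYP/def2-SVP plus the class's median: eight of ten or more of the counted steps lay inside. Left as it stands, this step's 70.1 kcal/mol at B3LYP/def2-SVP lies 0.4 kcal/mol from its barrier at B3LYP-D3(BJ)/def2-SVP; the class's median added gives a sum of 69.9 kcal/mol, 0.2 kcal/mol away: within the allowance. This step is itself among the 223 steps counted.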